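Question: for the rearrangement `O=C(C(F)(F)F)[C@@H:5]([CH:3]=[CH2:4])[O:7][C:8]#[N:1]>>O=C(C(F)(F)F)/[CH:5]=[CH:3]\[CH2:4][N:1]=[C:8]=[O:7]`, which bonds change, and what barrier and reaction energy does each level of theory give?

Answer. N1-C4 forms and O7-C5 breaks. Around these two events the multiple bonds are redrawn. C5-C3 rises to a double bond, and C3-C4 drops to a single bond. C8-O7 rises to a double bond, and N1-C8, drawn triple in the cyanate group, becomes a double bond in the isocyanate group. In the reactant `[CH2:4]=[CH:3][C@@H:5]([O:7][C:8]#[N:1])C(=O)C(F)(F)F` the carbon C5 carries the cyanate oxygen O7, the vinyl group and the trifluoroacetyl group. In the product `[O:7]=[C:8]=[N:1][CH2:4]/[CH:3]=[CH:5]\C(=O)C(F)(F)F` the nitrogen N1 sits on the former vinyl end C4. At the saddle point the reacting atoms N1, C8, O7, C5, C3 and C4 form a ring of six atoms, with the trifluoroacetyl carbonyl group s-cis to the forming C5-C3 double bond. The saddle point and the minima on both sides were optimised at B3LYP-D3(BJ)/def2-SVP; every other level is a single point on those structures.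

How high is the barrier, and what is the energy balance of the step? As a convention, energies are given in electronic energy at B3LYP-D3(BJ)/def2-SVP in the gas phase, unless something else is named, and a barrier is counted from the reactant at its lowest located minimum. The optimised structures lead to a barrier in electronic energy above the reactant at its lowest located minimum at B3LYP-D3(BJ)/def2-SVP in the gas phase that comes to 11.8 kcal/mol. The balance between cyanate and isocyanate comes out as a -40.1 kcal/mol reaction energy in electronic energy between the separate, relaxed molecules of the two sides at B3LYP-D3(BJ)/def2-SVP in the gas phase.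

What does the next level make of the same step? The single points yield a barrier in electronic energy above the reactant at its lowest located minimum at M06-2X/6-31G(d)//B3LYP-D3(BJ)/def2-SVP in the gas phase that comes to 19.8 kcal/mol. Against the geometry's own level, going from B3LYP-D3(BJ)/def2-SVP to M06-2X/6-31G(d)//B3LYP-D3(BJ)/def2-SVP, in electronic energy in the gas phase, raises the barrier, counted from the reactant at its lowest located minimum, by 8.1 kcal/mol. For the balance the computed value is a -33.1 kcal/mol reaction energy in electronic energy between the separate, relaxed molecules of the two sides at M06-2X/6-31G(d)//B3LYP-D3(BJ)/def2-SVP in the gas phase.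

And the third level? Here the calculation finds a barrier in electronic energy above the reactant at its lowest located minimum at ωB97X-D/6-311+G(d,p)//B3LYP-D3(BJ)/def2-SVP in the gas phase that comes to 16.9 kcal/mol. The step ends with a -38.9 kcal/mol reaction energy in electronic energy between the separate, relaxed molecules of the two sides at ωB97X-D/6-311+G(d,p)//B3LYP-D3(BJ)/def2-SVP in the gas phase. As for the shift, going from B3LYP-D3(BJ)/def2-SVP to ωB97X-D/6-311+G(d,p)//B3LYP-D3(BJ)/def2-SVP, in electronic energy in the gas phase, raises the barrier, counted from the reactant at its lowest located minimum, by 5.2 kcal/mol.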